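`CC(C)/[CH:9]=[S+:2]/[O-:8].O=C[CH:3]=[CH2:4]`

Take the drawn structures first. In `CC(C)/[CH:9]=[S+:2]/[O-:8]`, S2 sits between C9 and O8, the two ends that will react. C3 and C4 are the two alkene carbons, and C4 is the bare methylene end in both alkenes. C9-C4 forms and O8-C3 forms, and a ring of five atoms closes.

What differs between the two cases? One group only: the formyl group in `[CH2:4]=[CH:3]C=O` and the trifluoromethyl group in `[CH2:4]=[CH:3]C(F)(F)F`. You find that group directly on a reacting atom: C3, the carbon that O8 will bond to.

What would you predict from these structures alone? The forecaster reasoned that the formyl group would pull electron density from the alkene, would lower its empty orbital and would polarize the double bond. The trifluoromethyl group was thought to be a purely inductive acceptor. It should lower the alkene's empty orbital less and polarize the double bond less. The forecaster expected the formyl member to have the lower barrier, and it reasoned that the gap would be the one between a conjugating acceptor and a purely inductive one.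

What follows is electronic energy at ωB97M-V/def2-TZVP on geometries from B3LYP-D3(BJ)/def2-SVP in the gas phase wherever nothing else is named, with each barrier counted from the separated molecules. Now the order of the two members. The blind forecast that the formyl member would have the lower barrier holds: the barrier in electronic energy above the separated molecules at ωB97M-V/def2-TZVP//B3LYP-D3(BJ)/def2-SVP in the gas phase for the formyl member, 16.9 kcal/mol, is lower than that for the trifluoromethyl member, 19.5 kcal/mol. In the calculation, the barrier in electronic energy above the separated molecules at ωB97M-V/def2-TZVP//B3LYP-D3(BJ)/def2-SVP in the gas phase of the trifluoromethyl member lies 2.6 kcal/mol above that of the formyl member. On the size of that difference, the blind forecast of 3.5 kcal/mol for the gap by which the formyl member would lie below the other, both barriers taken in electronic energy above the separated molecules at ωB97M-V/def2-TZVP//B3LYP-D3(BJ)/def2-SVP in the gas phase, came out 0.9 kcal/mol too large, which counts as a hit.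

Turn now to the saddle points, one bond at a time. Charges are IAO charges and bond orders are Wiberg bond orders in the IAO basis, at B3LYP-D3(BJ)/def2-SVP. Which bond do you ask about next? The group stands on C3, and O8-C3 closes on that atom. O8-C3 at the transition state of the trifluoromethyl member, 2.18 Å, is shorter than that bond at the transition state of the formyl member, 2.35 Å. Its partner in the ring comes next. C9-C4 at the transition state of the formyl member, 2.04 Å, is shorter than that bond at the transition state of the trifluoromethyl member, 2.17 Å. Within the formyl member, C9-C4 is further along than O8-C3 at the transition state of the formyl member. Where do the two saddle points stand on the path? The transition state is early in both members.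

What about the charges? The two members are about the same in the charge on C9, the charge on O8 and the charge on C3, all at the transition state. On C4, the charge on C4 at the transition state of the formyl member, -0.26 e, is more positive than that at the transition state of the trifluoromethyl member, -0.30 e.

Where does each reaction end? The reaction energy in electronic energy between the separate, relaxed molecules of the two sides at ωB97M-V/def2-TZVP//B3LYP-D3(BJ)/def2-SVP in the gas phase for the formyl member, -34.8 kcal/mol, is higher than that for the trifluoromethyl member, -36.3 kcal/mol. The geometries carry barriers of their own: the barrier in electronic energy above the separated molecules at B3LYP-D3(BJ)/def2-SVP in the gas phase for the trifluoromethyl member, 7.9 kcal/mol, is higher than that for the formyl member, 4.6 kcal/mol.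

Does the barrier go along with the C9-C4 distance at the transition state?

In this pair the lower barrier in electronic energy above the separated molecules at ωB97M-V/def2-TZVP//B3LYP-D3(BJ)/def2-SVP in the gas phase goes with the shorter C9-C4 distance at the transition state.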